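Start with the groups in `F[C+]([CH:5]=[CH2:4])/[CH:1]=[CH:8]/F>>FC1=[CH:1][C@H:8](F)[CH2:4][CH+:5]1`: there are two fluorines in this cation, one on C8 at an end of the chain, and one on the unlabelled middle carbon, which carries the formal positive charge and stands between C1 and C5.

The step drawn here, read from left to right, is a 4 pi electrocyclic ring closure of a pentadienyl cation.

Along the chain of five carbons, C4 is a methylene end with two hydrogens and a double bond to C5. C5 bears one hydrogen and is bonded to the middle carbon. On the other side, C1 bears one hydrogen, is bonded to the middle carbon and has a double bond to C8. C8 holds one hydrogen and one fluorine. The reactant is an open cation, with a plain two-carbon arm on one side of the charged carbon and a fluorinated two-carbon arm on the other. The two ends that meet are C4 and C8, and all five carbons of the chain are already in place.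

One bond is made: C4-C8 forms, joining the methylene end to the fluorine-bearing end. Nothing breaks. C4-C5 drops to a single bond, and C1-C8 drops to a single bond.

The product is a five-membered carbocycle. New in it are the ring-closing bond, a ring methylene at C4, and at C8 a stereocentre, drawn as one configuration, that holds hydrogen and fluorine. Its one double bond lies between C1 and the fluorinated carbon, and the formal positive charge now stands on C5.

The geometries come from B3LYP-D3(BJ)/def2-SVP; the barriers, electronic energies in the gas phase, count from the reactant at its lowest located minimum. Between M06-2X/def2-TZVP and ωB97M-V/def2-TZVP this step's barrier moves by -1.2 kcal/mol: from 20.0 kcal/mol to 18.8 kcal/mol. In its class, 188 steps computed alike, the same change comes to -1.2 kcal/mol in the median and to between -1.7 kcal/mol and -0.8 kcal/mol in eight of ten: this step lies inside that span. What to allow for on a next step of this class computed alike: 0.5 kcal/mol around the barrier at M06-2X/def2-TZVP with the class's median added, as in eight of ten or more of these steps. On this step itself 20.0 kcal/mol with the median added gives 18.8 kcal/mol, 0.0 kcal/mol from the 18.8 kcal/mol at ωB97M-V/def2-TZVP: within that allowance; taken as it is, the barrier at M06-2X/def2-TZVP misses that at ωB97M-V/def2-TZVP by 1.2 kcal/mol; this step is itself among the 188 steps counted.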